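I start with the drawing. Here is the reaction of the 1,3-dioxolan-2-yl member: `C1COC([c:9]2[n:6][n:5][cH:4][n:11][n:1]2)O1.CO[C:2]#[CH:7]>>CO[C:2]1=[CH:7][C@@H:4]2[N:5]=[N:6][C@@:9]1(C1OCCO1)[N:1]=[N:11]2`. The ring in `[cH:4]1[n:5][n:6][c:9](C2OCCO2)[n:1][n:11]1` has six atoms, four of them nitrogen. C4 carries a hydrogen. C9 carries the 1,3-dioxolan-2-yl group. On the other molecule, `[CH:7]#[C:2]OC`, C2 carries the methoxy group and C7 carries a hydrogen. Two bonds form: C4-C7 and C9-C2. I commit to that pairing. C7-C2 is a triple bond in the alkyne and a double bond in the product. C4-N5, C4-N11, N1-C9 and N6-C9 each drop to a single bond. N5-N6 and N11-N1 gain double-bond character.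

The other member swaps one group: `[cH:4]1[n:5][n:6][c:9](C2CCCC2)[n:1][n:11]1` has cyclopentyl on C9. The change therefore sits directly on an atom that gains a bond. Everything else stays as drawn.

What would one predict from the structures alone? The forecaster reasoned that the ring would be the electron-poor partner. It reasoned that any group pulling density out of the ring should bring the barrier down. The forecaster judged cyclopentyl to be a plain alkyl group that would donate mildly. It reasoned that the two oxygen atoms of the 1,3-dioxolan-2-yl group would withdraw density. It expected that pull to be weakened by the saturated carbon in between. The forecaster expected the 1,3-dioxolan-2-yl member to have the lower barrier.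

Here the level is ωB97M-V/def2-TZVP//B3LYP-D3(BJ)/def2-SVP in the gas phase, energies are told in electronic energy and a barrier is measured from the separated molecules, save where something else is named. Direction first. The blind forecast that the 1,3-dioxolan-2-yl member would have the lower barrier holds: the barrier in electronic energy above the separated molecules at ωB97M-V/def2-TZVP//B3LYP-D3(BJ)/def2-SVP in the gas phase for the 1,3-dioxolan-2-yl member, 16.2 kcal/mol, is lower than that for the cyclopentyl member, 17.4 kcal/mol. Then the size. The barrier in electronic energy above the separated molecules at ωB97M-V/def2-TZVP//B3LYP-D3(BJ)/def2-SVP in the gas phase of the 1,3-dioxolan-2-yl member lies 1.2 kcal/mol below that of the cyclopentyl member. The blind forecast of 2.0 kcal/mol for the gap by which the 1,3-dioxolan-2-yl member would lie below the other, both barriers taken in electronic energy above the separated molecules at ωB97M-V/def2-TZVP//B3LYP-D3(BJ)/def2-SVP in the gas phase, came out 0.8 kcal/mol too large, which counts as a hit.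

Now I go to the transition states, one bond at a time. The bond orders are of Wiberg's kind, in the IAO basis and the charges are IAO charges, at B3LYP-D3(BJ)/def2-SVP. C9 carries the change. The bond to ask about next is C9-C2. The share of its change in bond order that C9-C2 has made at the transition state of the cyclopentyl member, 25%, is larger than that at the transition state of the 1,3-dioxolan-2-yl member, 18%. Then I take the other new bond. The share of its change in bond order that C4-C7 has made at the transition state of the cyclopentyl member, 32%, is smaller than that at the transition state of the 1,3-dioxolan-2-yl member, 41%. At the transition state of the 1,3-dioxolan-2-yl member, C4-C7 is further along than C9-C2. The transition state is early in both members.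

Where does the step end? The reaction energy in electronic energy between the separate, relaxed molecules of the two sides at ωB97M-V/def2-TZVP//B3LYP-D3(BJ)/def2-SVP in the gas phase for the cyclopentyl member, -49.4 kcal/mol, and that for the 1,3-dioxolan-2-yl member, -49.1 kcal/mol, are about the same. I also check the geometry's own level. The barrier in electronic energy above the separated molecules at B3LYP-D3(BJ)/def2-SVP in the gas phase for the 1,3-dioxolan-2-yl member, 9.9 kcal/mol, is lower than that for the cyclopentyl member, 12.8 kcal/mol.

Last, I look at the charges on the reacting carbons. The two members are about the same in the charge on C4 and the charge on C7, all at the transition state. The charge on C9 at the transition state of the 1,3-dioxolan-2-yl member, 0.12 e, is more negative than that at the transition state of the cyclopentyl member, 0.19 e. The charge on C2 at the transition state of the cyclopentyl member, 0.17 e, is more negative than that at the transition state of the 1,3-dioxolan-2-yl member, 0.22 e. Does the charge on C2 go along with the barrier here?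

In this pair the lower barrier in electronic energy above the separated molecules at ωB97M-V/def2-TZVP//B3LYP-D3(BJ)/def2-SVP in the gas phase goes with the more positive charge on C2 at the transition state.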